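`[H]/[N:9]=[C:8](\C)[O:1][C:7](N)=O`

One bond has to be made, C7-N9, and one has to be broken, C7-O1. In the starting material `[H]/[N:9]=[C:8](\C)[O:1][C:7](N)=O` the carbamoyl carbon C7 hangs on O1, and O1 in turn sits on C8, the carbon that carries the methyl group and the imine nitrogen N9. In the product `C[C:8]([NH:9][C:7](N)=O)=[O:1]` the same C7 is attached to N9. The carbamoyl group therefore moves from oxygen to nitrogen across C8. The drawn structures show the rest of the bookkeeping: C8-O1 rises to a double bond, and C8-N9 drops to a single bond. N9 keeps its hydrogen throughout.

The reacting atoms O1, C7, N9 and C8 form a ring of four atoms at the saddle point. That saddle point and the minima on either side of it were optimised at B3LYP-D3(BJ)/def2-SVP; the other two methods were then applied to those same structures as they stood.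

A chemist reading such a result has two plain questions. How high is the climb for this shift? And how does the figure move when the method behind it is changed?

A word on conventions comes in here: unless something else is named, an energy here is an electronic energy at B3LYP-D3(BJ)/def2-SVP in the gas phase, and a barrier is counted from the minimum at the reactant end of the path.

For the climb, the calculation gives the following: with the saddle point and the minima on both sides kept as optimised at B3LYP-D3(BJ)/def2-SVP, the barrier in electronic energy above the minimum at the reactant end of the path in the gas phase comes to 34.8 kcal/mol at M06-2X/def2-TZVP, 31.9 kcal/mol at ωB97M-V/def2-TZVP and 32.5 kcal/mol at B3LYP-D3(BJ)/def2-SVP.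

The other side of the path comes next. At the level of the geometries the calculation gives a reaction energy of -21.7 kcal/mol in electronic energy between the minima at the two ends of the path at B3LYP-D3(BJ)/def2-SVP in the gas phase. The next method gives a reaction energy of -19.6 kcal/mol in electronic energy between the minima at the two ends of the path at M06-2X/def2-TZVP//B3LYP-D3(BJ)/def2-SVP in the gas phase. The remaining one gives a reaction energy of -20.3 kcal/mol in electronic energy between the minima at the two ends of the path at ωB97M-V/def2-TZVP//B3LYP-D3(BJ)/def2-SVP in the gas phase.

Now the shifts in the barrier against the level of the geometries, in the same order of methods. According to the calculation, going from B3LYP-D3(BJ)/def2-SVP to M06-2X/def2-TZVP//B3LYP-D3(BJ)/def2-SVP, in electronic energy in the gas phase, raises the barrier, counted from the minimum at the reactant end of the path, by 2.3 kcal/mol. For the other functional, going from B3LYP-D3(BJ)/def2-SVP to ωB97M-V/def2-TZVP//B3LYP-D3(BJ)/def2-SVP, in electronic energy in the gas phase, moves the barrier, counted from the minimum at the reactant end of the path, by 0.6 kcal/mol, which counts as about the same.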